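The question is which bonds change in this step and what its barrier comes to in two calculations on one set of geometries. As drawn, the reaction is `C/C(OC(C)(C)C)=[C:1]1/[CH2:7][C:6](=O)[O:4]1>>CC(OC(C)(C)C)=[C:1]=[O:4].O=[C:6]=[CH2:7]`. The step drawn here, read from left to right, is a [2+2] cycloreversion of a 4-alkylidene beta-lactone to two ketenes.

The reactant holds a four-membered ring of three carbons and one oxygen. C1 is the ring carbon that bears the exocyclic carbon-carbon double bond, and the outer carbon of that double bond carries a methyl group and a tert-butoxy group, joined to it through the ether oxygen. C1 has two ring neighbours, O4 and C7. C7 is a methylene group with two hydrogens, and it links C1 to C6. C6 is the carbonyl carbon of the ring: it bears an exocyclic oxygen by a double bond and is joined to O4 by a single bond. O4 is the ring oxygen, and it links C6 to C1.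

The ring bonds are C7-C1, C7-C6, C6-O4 and O4-C1, and all four change. Two of them break, C7-C1 and C6-O4, and these are opposite sides of the ring. C7-C6 rises to a double bond, and O4-C1 rises to a double bond. No hydrogen changes its atom. Two open molecules stand in place of the ring. In the ketene `CC(=[C:1]=[O:4])OC(C)(C)C`, C1 is the middle carbon and bears O4. In the ketene `[CH2:7]=[C:6]=O`, C7 is the methylene end and C6 is the middle carbon.

Geometries from B3LYP-D3(BJ)/def2-SVP; on them electronic energies in the gas phase, barriers from the reactant at its lowest located minimum. -3.5 kcal/mol: by so much this step's barrier moves from B3LYP-D3(BJ)/def2-SVP, 48.3 kcal/mol, to B3LYP-D3(BJ)/def2-TZVP, 44.8 kcal/mol. That move has a median of -4.1 kcal/mol in its class (54 steps computed alike) and runs from -4.4 kcal/mol to -3.4 kcal/mol in eight of ten: this step lies inside that span. For a next step of this class computed alike: add the class's median to the barrier at B3LYP-D3(BJ)/def2-SVP and allow for 0.7 kcal/mol: in eight of ten or more of these steps the sum lay that near the barrier at B3LYP-D3(BJ)/def2-TZVP. For this step too the sum came within the allowance: 44.2 kcal/mol, 0.6 kcal/mol from its barrier at B3LYP-D3(BJ)/def2-TZVP; with nothing added the two barriers lie 3.5 kcal/mol apart; this step is one of the 54 steps counted. With the geometries unchanged, a better level, ωB97M-V/def2-TZVP, gives this step a barrier of 51.9 kcal/mol.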